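Let us look at what the drawing puts on and next to the reacting atoms: `N#C[C:3](=[CH2:2])[CH-:9][N+:5]#[C:7]C1CCC1>>N#C[C:3]1=[CH:9][N:5]=[C:7](C2CCC2)[CH2:2]1`. C3 carries the cyano group and is double-bonded to the methylene end, C2. C9 is a carbon with one hydrogen and a formal negative charge, bonded to C3 on one side and to N5 on the other. N5 bears the formal positive charge and is triple-bonded to C7, and C7 carries the cyclobutyl ring. As drawn, from left to right, this step is a 1,5-electrocyclisation of a C-vinyl nitrile ylide.

Reading across the arrow, C2 and C7 are joined, so a ring of five atoms closes: C3, C9, N5, C7 and C2. C7-C2 is the one new bond, and nothing breaks. C3-C2 drops to a single bond, C9-C3 rises to a double bond, and C7-N5, drawn triple on the left, is drawn double on the right.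

What is open? How far apart are C7 and C2 at the saddle point, and how far has the new bond come there? What happens to the charges at its two ends? How high is the climb, and where does the step end?

We take the geometry now. The optimised structures have C7-C2 at 2.45 Å at the transition state and C7-C2 at 1.51 Å at the product end of the path. By bond order is meant the Wiberg bond order in the IAO basis, by charge the IAO charge, at B3LYP-D3(BJ)/def2-SVP. The new bond stands at a bond order of 0.32 for C7-C2 at the transition state, and C7-C2 has made 24% of its change in bond order. Around the ring, the same structure carries a bond order of 1.28 for C9-C3 and a bond order of 1.50 for C3-C2. On the nitrogen side it carries a bond order of 1.93 for C7-N5 and a bond order of 1.39 for C9-N5. Where does this place the saddle point between reactant and product? The transition state is early, and along the path the bonds change in one stage.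

Now the two ends of the new bond. On the nitrogen side we read C7 with a charge of 0.00 e at the reactant end of the path and C7 with a charge of 0.08 e at the transition state. At the methylene end we read C2 with a charge of -0.29 e at the reactant end of the path and C2 with a charge of -0.32 e at the transition state.

Now the energy. Unless the sentence names something else, read every energy as free energy (harmonic, 1 M) at B3LYP-D3(BJ)/def2-TZVP on geometries from B3LYP-D3(BJ)/def2-SVP in the gas phase and every barrier as measured from the minimum at the reactant end of the path. The calculation puts the step at a barrier of 12.1 kcal/mol in free energy (harmonic, 1 M) above the minimum at the reactant end of the path at B3LYP-D3(BJ)/def2-TZVP//B3LYP-D3(BJ)/def2-SVP in the gas phase. The closed ring, `N#CC1=CN=C(C2CCC2)C1`, comes out with a reaction energy of -39.6 kcal/mol in free energy (harmonic, 1 M) between the minima at the two ends of the path at B3LYP-D3(BJ)/def2-TZVP//B3LYP-D3(BJ)/def2-SVP in the gas phase. For steps of this kind the more reliable ωB97M-V/def2-TZVP puts the reaction energy about 10 kcal/mol lower than B3LYP-D3(BJ)/def2-TZVP does, which would make it about -50 kcal/mol in free energy for this step.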